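Start with the groups around the reacting atoms in `[H]/N=[C:7](/N/[CH:3]=[C:5](\C)N)[NH2:6]`. C7 is the central carbon of a guanidine-type unit: it carries an imine nitrogen, the amino group N6, and a nitrogen with one hydrogen that links it to C3. C3 is an alkene carbon bearing one hydrogen, and it is double-bonded to C5, which holds a methyl group and an amino group of its own.

The product is `[H]/N=[C:7]1/N[C@H:3]1[C:5](C)(N)[NH2:6]`. Reading one drawing against the other, C7-C3 forms, and with the linking nitrogen this closes a three-membered ring. The amino group N6 changes its place: C7-N6 breaks and C5-N6 forms, so C5 ends up with a methyl group and two amino groups. C5-C3 drops to a single bond. At the saddle point the reacting atoms C7, C3, C5 and N6 form a ring of four atoms.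

The geometries of the saddle point and of the minima on both sides were optimised at B3LYP-D3(BJ)/def2-SVP, and the other levels are single points on those geometries. How high is the climb for this amino shift with ring closure? How much does the number move when the level changes?

A convention comes before any energy: unless something else is named, an energy here is an electronic energy at B3LYP-D3(BJ)/def2-SVP in the gas phase, and a barrier is counted from the minimum at the reactant end of the path.

The calculation gives a barrier in electronic energy above the minimum at the reactant end of the path at B3LYP-D3(BJ)/def2-SVP in the gas phase that comes to 85.3 kcal/mol. For the same step the calculation then gives a barrier in electronic energy above the minimum at the reactant end of the path at M06-2X/def2-TZVP//B3LYP-D3(BJ)/def2-SVP in the gas phase that comes to 85.7 kcal/mol. The third level gives a barrier in electronic energy above the minimum at the reactant end of the path at ωB97M-V/def2-TZVP//B3LYP-D3(BJ)/def2-SVP in the gas phase that comes to 84.2 kcal/mol.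

What about the energy of the product end? The calculation gives a 35.2 kcal/mol reaction energy in electronic energy between the minima at the two ends of the path at B3LYP-D3(BJ)/def2-SVP in the gas phase. Next comes a 30.4 kcal/mol reaction energy in electronic energy between the minima at the two ends of the path at M06-2X/def2-TZVP//B3LYP-D3(BJ)/def2-SVP in the gas phase. Then comes a 30.7 kcal/mol reaction energy in electronic energy between the minima at the two ends of the path at ωB97M-V/def2-TZVP//B3LYP-D3(BJ)/def2-SVP in the gas phase.

Now the shifts of the barrier, in the same order of levels. Set against B3LYP-D3(BJ)/def2-SVP, M06-2X/def2-TZVP//B3LYP-D3(BJ)/def2-SVP moves the barrier, counted from the minimum at the reactant end of the path, by 0.4 kcal/mol, which counts as about the same, both in electronic energy in the gas phase. Set against B3LYP-D3(BJ)/def2-SVP, ωB97M-V/def2-TZVP//B3LYP-D3(BJ)/def2-SVP lowers the barrier, counted from the minimum at the reactant end of the path, by 1.1 kcal/mol, both in electronic energy in the gas phase.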